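Student: What has to happen for `CCCOCC` to fall apart into three molecules in a single step, and how high is the climb?

Tutor: Begin with what the drawing shows. In `C[CH2:4][CH2:3][O:2][CH2:6][CH3:7]` the oxygen O2 carries two saturated chains. On one side sits an ethyl group, C6 bonded to O2 and C7 as the terminal methyl carbon that bears H7. On the other side sits a propyl group, with C3 on the oxygen, C4 next to it, and a further methyl group on C4. Nothing but alkyl carbons and hydrogens stands next to the reacting atoms. To reach `[CH2:3]=[O:2]`, `[CH2:7]=[CH2:6]` and `C[CH3:4]`, the bond C4-H7 forms, while C7-H7 breaks, C6-O2 breaks and C3-C4 breaks. C6-C7 rises to a double bond and C3-O2 rises to a double bond. The reacting atoms close a ring of six at the transition state.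

What would one expect from the structures alone? The forecaster reasoned that the hydrogen leaves an ordinary methyl carbon and that the breaking carbon-carbon bond has no activating neighbour. It reasoned that the barrier should therefore lie in the range of unassisted thermal ether fragmentation. The forecaster judged C3-C4 the weakest of the three breaking bonds and thought that its stretching would create the carbonyl character at C3 that drives the rest. It expected the hydrogen still to sit closer to C7, so that C4-H7 would be the less developed of the two.

Now to the geometry of the saddle point, where the optimised structure has C4-H7 at 1.47 Å and C7-H7 at 1.33 Å and C6-O2 at 1.95 Å and C3-C4 at 2.24 Å at the transition state. On the forming bond to hydrogen, the forecast of 1.48 Å for C4-H7 is 0.01 Å longer than the calculated value and counts as a hit. For the carbon-carbon distance, the forecast of 2.12 Å for C3-C4 is 0.12 Å shorter than the calculated value and counts as a hit.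

How far has each bond come? A word on definitions: charges are IAO charges and bond orders are Wiberg bond orders in the IAO basis. By that count C3-C4 has made 63% of its change in bond order at the transition state, and C4-H7 has made 40% of its change in bond order. The blind forecast that C3-C4 would be further along than C4-H7 at the transition state holds: C3-C4 is further along than C4-H7 at the transition state. The other heavy-atom bond can be set beside these: C3-C4 and C6-O2 are about equally far along at the transition state. As for the course of the whole change, along the path the bonds change in one stage, and the transition state is central.

Only now the energies, and their convention: barriers are counted from the minimum at the reactant end of the path; unless something else is named they are given in electronic energy, in the gas phase, at B3LYP-D3(BJ)/def2-SVP. The step ends at a reaction energy of 33.5 kcal/mol in electronic energy between the minima at the two ends of the path at B3LYP-D3(BJ)/def2-SVP in the gas phase. The calculation finds a 95.0 kcal/mol barrier in electronic energy above the minimum at the reactant end of the path at B3LYP-D3(BJ)/def2-SVP in the gas phase. The blind forecast of 70.0 kcal/mol for the barrier in electronic energy above the minimum at the reactant end of the path at B3LYP-D3(BJ)/def2-SVP in the gas phase lies 25.0 kcal/mol under the calculated value.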